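Notes to self, starting from the drawing. In `C/[C:6](CC#N)=[S+:1]\[O-:7]` C6 carries a methyl group and a cyanomethyl group, and it is double-bonded to S1. S1 carries O7, drawn with the negative charge, while S1 itself has the positive one. In `C[C:8]#[C:2]Br` the triple bond runs between C8, which carries a methyl group, and C2, which carries the bromine. C2 and C8 have nothing else on them.

Which alkyne carbon goes to which end of the C6, S1, O7 chain? There are two ways to pair them, and each closes a ring in one go. The bromo-bearing carbon at oxygen path is `C/[C:6](CC#N)=[S+:1]\[O-:7].C[C:8]#[C:2]Br>>C[C@@:6]1(CC#N)[S:1][O:7][C:2](Br)=[C:8]1C`. Here C6-C8 forms and O7-C2 forms, giving `CC1=C(Br)OS[C@@]1(C)CC#N`. The bromo-bearing carbon at carbon path is `C/[C:6](CC#N)=[S+:1]\[O-:7].C[C:8]#[C:2]Br>>C[C@@:6]1(CC#N)[S:1][O:7][C:8](C)=[C:2]1Br`. Here C6-C2 forms and O7-C8 forms, giving `C[C:8]1=[C:2](Br)[C@:6](C)(CC#N)[S:1][O:7]1`. Each path makes two new bonds. On both, C6-S1 drops to a single bond, and C2 and C8 end up joined by a double bond. The bromine sits next to O7 in the first product and next to C6 in the second.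

The forecaster reasoned that O7 was the nucleophilic end of the dipole and that C6 was its electrophilic end. It reasoned that the bromine on C2 would outweigh the methyl group on C8 as a polarising substituent. The forecaster thought that C2 would be the electrophilic alkyne carbon and that C8 would be the richer one. The forecaster argued that C6 would sooner meet the methyl group on C8 than the bromine on C2. The forecaster expected that the bromo-bearing carbon at oxygen path would have the lower barrier, and it guessed a figure for the gap between the two.

What follows is electronic energy at ωB97M-V/def2-TZVP on geometries from B3LYP-D3(BJ)/def2-SVP in the gas phase wherever nothing else is named, with each barrier counted from the separated molecules. The blind forecast that the bromo-bearing carbon at oxygen path would have the lower barrier does not hold: the barrier in electronic energy above the separated molecules at ωB97M-V/def2-TZVP//B3LYP-D3(BJ)/def2-SVP in the gas phase on the bromo-bearing carbon at carbon path, 22.1 kcal/mol, is lower than that on the bromo-bearing carbon at oxygen path, 26.9 kcal/mol. On the size of the split, the blind forecast of 2.0 kcal/mol for the gap by which the bromo-bearing carbon at oxygen path would lie below the other, both barriers taken in electronic energy above the separated molecules at ωB97M-V/def2-TZVP//B3LYP-D3(BJ)/def2-SVP in the gas phase, came out 6.8 kcal/mol too large.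

Now the saddle points, one path at a time. In both transition states the reacting atoms form a ring of five atoms: C6, S1, O7, C2 and C8. The things to look at are the two forming bonds, C6-C8 and O7-C2 on one path, C6-C2 and O7-C8 on the other. The bond orders are of Wiberg's kind, in the IAO basis, at B3LYP-D3(BJ)/def2-SVP.

Take the bromo-bearing carbon at oxygen path. Its saddle point has 2.33 Å for C6-C8 and 2.12 Å for O7-C2 at the transition state of the bromo-bearing carbon at oxygen path. For the bond orders, C6-C8 has covered 30% of the way to its product bond order, and O7-C2 has covered 27% of the way to its product bond order.

Over to the bromo-bearing carbon at carbon path. The optimised structure has 2.31 Å for C6-C2 and 2.17 Å for O7-C8 at the transition state of the bromo-bearing carbon at carbon path. Here too the bond orders go with the lengths: C6-C2 has covered 30% of the way to its product bond order, and O7-C8 has covered 26% of the way to its product bond order. For where the saddle points lie along the way, the transition state is early in both paths.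

Next, the fork as a whole. The bromo-bearing carbon at carbon path is favoured over the bromo-bearing carbon at oxygen path, of the paths computed. Setting the two saddle points side by side, the barrier in electronic energy above the separated molecules at ωB97M-V/def2-TZVP//B3LYP-D3(BJ)/def2-SVP in the gas phase of the bromo-bearing carbon at oxygen path lies 4.8 kcal/mol above that of the bromo-bearing carbon at carbon path.

Worth keeping one further pair of barriers beside these, from the method used for the geometries. The barrier in electronic energy above the separated molecules at B3LYP-D3(BJ)/def2-SVP in the gas phase on the bromo-bearing carbon at oxygen path, 17.5 kcal/mol, is higher than that on the bromo-bearing carbon at carbon path, 12.3 kcal/mol.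

Last, the two ends of the paths, each a ring of C6, S1, O7 and the two former alkyne carbons. The reaction energy in electronic energy between the separate, relaxed molecules of the two sides at ωB97M-V/def2-TZVP//B3LYP-D3(BJ)/def2-SVP in the gas phase on the bromo-bearing carbon at carbon path, -57.3 kcal/mol, is lower than that on the bromo-bearing carbon at oxygen path, -52.8 kcal/mol.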